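The forecaster could see the two structures, the bonds that change, the level and the medium. It could see no number from the calculation: no energy, no length, no bond order. The step it was shown is `C/[N:4]=[C:7](\c1ccco1)[O:8][C:1](C)=O>>C[N:4]([C:7](c1ccco1)=[O:8])[C:1](C)=O`.

The step drawn here, read from left to right, is a Mumm rearrangement.

What do the structures themselves say? In the reactant C1, the carbon of the acetyl group, is bonded to O8, and O8 is bonded to C7. C7 carries the furan ring and is double-bonded to N4, and N4 carries a methyl group. In the product C1 is bonded to N4, and O8 sits on C7 alone as a carbonyl oxygen. So N4-C1 forms and O8-C1 breaks, C7-O8 rises to a double bond and C7-N4 drops to a single bond. The furan ring on C7 and both methyl groups change no bond as drawn. The acetyl group has moved from oxygen to nitrogen.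

What should such a shift cost? The forecaster pictured the nitrogen lone pair attacking C1 while O8-C1 stretched and broke in one unimolecular event. The forecaster reasoned that the small cycle of reacting atoms would carry a cost. It reasoned that the carbonyl oxygen on C1 would have to bend out of its plane as C1 turned roughly tetrahedral. The forecaster expected the drive toward the amide-like product to lower the cost somewhat. The forecaster judged that the methyl on N4 would leave the nitrogen a reasonable nucleophile. The furan ring on C7 was thought to help the shift of electrons from nitrogen toward O8. The forecaster assumed that the methyl on C1 would make C1 a little less electrophilic and give no help. The forecaster concluded with one firm figure for the barrier.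

What should the partial bonds look like? The forecaster expected both partial bonds to C1 to be long and similar in length. It reasoned that N4-C1 would be a bit the longer of the two because nitrogen was the larger atom and the step ran downhill.

And where on the path should the saddle point stand? The forecaster reasoned that both bonds would be roughly half made and half broken there. The forecaster concluded that the transition state would sit centrally between reactant and product.

How high is the barrier in the calculation? The energies come with one convention: energies are given in electronic energy with zero-point energy at ωB97M-V/def2-TZVP//B3LYP-D3(BJ)/def2-SVP in the gas phase, unless something else is named, and a barrier is counted from the minimum at the reactant end of the path. Keeping the structures of the saddle point and of the minima on both sides as B3LYP-D3(BJ)/def2-SVP gave them, the barrier in electronic energy with zero-point energy above the minimum at the reactant end of the path in the gas phase is 15.9 kcal/mol at B3LYP-D3(BJ)/def2-SVP, 15.3 kcal/mol at B3LYP-D3(BJ)/def2-TZVP, 20.2 kcal/mol at M06-2X/6-31G(d), 17.0 kcal/mol at ωB97X-D/def2-TZVP and 16.9 kcal/mol at ωB97M-V/def2-TZVP. The blind forecast of 28.0 kcal/mol for the barrier in electronic energy with zero-point energy above the minimum at the reactant end of the path at ωB97M-V/def2-TZVP//B3LYP-D3(BJ)/def2-SVP in the gas phase lies 11.1 kcal/mol over the calculated value.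

What lies at the other end of the path, and what does a continuum medium do? The step comes out with a reaction energy of -16.7 kcal/mol in electronic energy with zero-point energy between the minima at the two ends of the path at ωB97M-V/def2-TZVP//B3LYP-D3(BJ)/def2-SVP in the gas phase. Going from the gas phase to the SMD (solvation model based on density) continuum model of acetonitrile at B3LYP-D3(BJ)/def2-SVP, in electronic energy, moves the barrier, counted from the reactant at its lowest located minimum, by 0.2 kcal/mol, which counts as about the same. Going from the gas phase to the SMD (solvation model based on density) continuum model of toluene at B3LYP-D3(BJ)/def2-SVP, in electronic energy, lowers the barrier, counted from the reactant at its lowest located minimum, by 1.1 kcal/mol.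

How long are the two partial bonds to C1? The saddle point itself has a single imaginary frequency of 357i cm-1. The optimised structure has an N4-C1 distance of 1.91 Å at the transition state. The forecast of 1.95 Å for N4-C1 is 0.04 Å longer than the calculated value and counts as a hit. Next along the path comes an N4-C1 distance of 1.42 Å at the product end of the path. The oxygen side starts from an O8-C1 distance of 1.38 Å at the reactant end of the path and arrives at an O8-C1 distance of 1.75 Å at the transition state. The forecast of 1.88 Å for O8-C1 is 0.13 Å longer than the calculated value and counts as a hit.

How far have the four bonds come at the saddle point? By bond order is meant the Wiberg bond order in the IAO basis, by charge the IAO charge, at B3LYP-D3(BJ)/def2-SVP. The two bonds to C1 stand with an N4-C1 bond order of 0.42 at the transition state and an O8-C1 bond order of 0.48. Around C7 the structure has a C7-O8 bond order of 1.25 and a C7-N4 bond order of 1.53. N4-C1 makes up 44% of the stretching of the two forming and breaking bonds in the imaginary mode, and O8-C1 makes up 56% of the stretching of the two forming and breaking bonds in the imaginary mode. N4-C1 has made 38% of its change in bond order at the transition state, and O8-C1 has made 51% of its change in bond order. The two forming and breaking bonds have made 45% of their change in bond order on average. The blind forecast that the transition state would be central holds: this is a central transition state.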